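A: Start from the drawn reactant, `[H]/N=[CH:4]/[O:2][CH2:9][O:7]C`. C4 is the carbon of the imine unit: it is double-bonded to a nitrogen that bears a hydrogen, it carries one hydrogen of its own, and it is bonded to O2.
B: And O2 goes on to the methylene carbon C9, which is bonded to O7, and O7 carries a methyl group. So C9 sits between two oxygens.
A: Yes. The products are `[O:2]=[CH2:9]` and `[H]/N=[CH:4]/[O:7]C`. Read against the reactant, C4-O7 forms, C4-O2 breaks and C9-O7 breaks. C9-O2 rises to a double bond in the formaldehyde that leaves.
B: The methoxy oxygen thus trades C9 for C4, and the imine carbon trades O2 for O7. The reacting atoms C4, O2, C9 and O7 form a ring of four atoms at the transition state.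
A: Then the open questions. Do the two bonds at C4 change together or one after the other? Where on the path does the transition state lie? How high is the barrier?
B: Conventions before any numbers.
A: For the bonds, by bond order is meant the Wiberg bond order in the IAO basis, by charge the IAO charge. For the energies, energies are given in electronic energy at B3LYP-D3(BJ)/def2-SVP in the gas phase, unless something else is named, and a barrier is counted from the minimum at the reactant end of the path.
B: Go along the path, then. On the way up I want to see the three changing bonds side by side: the distance from C4 to the incoming O7, and the state of the two old carbon-oxygen bonds.
A: In the calculation, at 25% of the stretch of the path in which the bonds change the electronic energy at B3LYP-D3(BJ)/def2-SVP in the gas phase is 44.4 kcal/mol above the minimum at the reactant end of the path, with C4-O7 at 1.89 Å (bond order 0.24), C4-O2 at 1.60 Å (0.76), C9-O7 at 1.45 Å (0.90).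
B: That leads to the question about C4 itself, which holds an incoming and a leaving oxygen. What is their order?
A: The computed path settles it: along the path C4-O2 and C4-O7 change together.
B: And the place of the saddle point?
A: Here the transition state comes at 48% of the stretch of the path in which the bonds change.
B: Now the height.
A: The climb comes out as a barrier in electronic energy above the minimum at the reactant end of the path at B3LYP-D3(BJ)/def2-SVP in the gas phase that comes to 61.6 kcal/mol. A single-point energy on the same geometries yields a barrier in electronic energy above the minimum at the reactant end of the path at ωB97M-V/def2-TZVP//B3LYP-D3(BJ)/def2-SVP in the gas phase that comes to 61.2 kcal/mol.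
B: Now the product side. What I want to look at there is the link that still ties formaldehyde to the rest, C9-O7, next to the two bonds at C4.
A: Beyond the saddle point, at 76% of the stretch of the path in which the bonds change the electronic energy at B3LYP-D3(BJ)/def2-SVP in the gas phase is 41.4 kcal/mol above the minimum at the reactant end of the path, with C4-O7 at 1.44 Å (bond order 0.91), C4-O2 at 2.13 Å (0.08), C9-O7 at 1.86 Å (0.27).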